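I start with the drawing: `[H]/N=C(\N)[C:3](O)=[O:5].O[CH2:4][CH2:8][NH2:1]>>[H]/N=C(\N)[C:3](O)([OH:5])[CH2:4]O.[NH:1]=[CH2:8]`. On the left stands an acid. Its carbon C3 carries a hydroxyl, the doubly bonded oxygen O5 and a neighbouring carbon that bears one imine nitrogen and one amino nitrogen. The second molecule is a two-carbon chain. C4 carries a hydroxyl. C8 carries the nitrogen N1, and N1 carries H1 and a second hydrogen. C4 and C8 are joined by a single bond. On the right I see `[H]/N=C(\N)[C:3](O)([OH:5])[CH2:4]O` and `[CH2:8]=[NH:1]`. C3 now holds four single bonds: two to hydroxyl oxygens, one to the carbon with the two nitrogens, and one to C4 with its hydroxyl. The small fragment on the far right holds C8 doubly bonded to N1.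

Now the bookkeeping. C4-C3 forms and H1-O5 forms. C4-C8 breaks and N1-H1 breaks. C8-N1 rises to a double bond, and C3-O5 drops to a single bond. So two bonds form and two break in the same step. C4 passes from C8 to C3, and H1 passes from N1 to O5. At the transition state the reacting atoms form a ring of six atoms: C3, O5, H1, N1, C8 and C4.

What did a forecaster make of these structures, blind? The forecaster reasoned that an ordinary carbon-carbon single bond would have to be cut with only weak assistance. It expected the barrier to be the price of such a cut. The forecaster argued that the tetrahedral centre at C3 would make the product end far less stable than the acid and the amine. It concluded that the transition state should be late. The forecaster thought that the proton H1 would be the cheapest thing to move. It reasoned that an early proton shift would make C3 more electrophilic and would push electrons into the breaking C4-C8 bond. The forecaster expected the N1-H1 change to lead. It expected the cleavage of C4-C8 and the closure of C4-C3 to come in a later, distinct phase, so that the path would run in two stages.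

I commit to the path now, with the four bonds in view. Energies are given in electronic energy at B3LYP-D3(BJ)/def2-SVP in the gas phase, unless something else is named, and a barrier is counted from the complex of the two partners. The charges are IAO charges and the bond orders are of Wiberg's kind, in the IAO basis.

My first stop: what do the two forming contacts and the two breaking bonds look like in the calculation? 25% into the stretch of the path in which the bonds change, the electronic energy at B3LYP-D3(BJ)/def2-SVP in the gas phase stands at 44.9 kcal/mol above the complex of the two partners; C4-C3 is 2.67 Å long (bond order 0.04), H1-O5 is 1.75 Å long (0.07), C4-C8 is 2.07 Å long (0.73), N1-H1 is 1.01 Å long (0.85).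

I keep those values in mind. Next I go to the top of the path. Where is that top? The transition state comes at 62% of the stretch of the path in which the bonds change. That is where I check the four bonds again. 62% into the stretch of the path in which the bonds change, the electronic energy at B3LYP-D3(BJ)/def2-SVP in the gas phase stands at 74.6 kcal/mol above the complex of the two partners; C4-C3 is 2.25 Å long (bond order 0.41), H1-O5 is 1.33 Å long (0.30), C4-C8 is 2.55 Å long (0.20), N1-H1 is 1.15 Å long (0.59). The point at 62% of that stretch is not the path's end: its energy stands 51.8 kcal/mol above the minimum at the product end of the path. Next comes a reaction energy in electronic energy between the minima at the two ends of the path at B3LYP-D3(BJ)/def2-SVP in the gas phase that comes to 22.8 kcal/mol.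

How high is the top of the path? The calculation gives a barrier of 74.6 kcal/mol in electronic energy above the complex of the two partners at B3LYP-D3(BJ)/def2-SVP in the gas phase. Beside it stands a barrier of 85.4 kcal/mol in electronic energy above the complex of the two partners at ωB97M-V/def2-TZVP//B3LYP-D3(BJ)/def2-SVP in the gas phase. The blind forecast of 62.0 kcal/mol for the barrier in electronic energy above the complex of the two partners at B3LYP-D3(BJ)/def2-SVP in the gas phase came out 12.6 kcal/mol too low.

How far has each bond come at this saddle point? I take the breaking carbon-carbon bond as my reference. C4-C8 is further along than C4-C3 at the transition state, and at the transition state, C4-C8 is further along than H1-O5. At the transition state, N1-H1 is less advanced than C4-C8. At the transition state, N1-H1 and H1-O5 are about equally far along. Its place on the path: the blind forecast that the transition state would be late does not hold: judged by how far the bond changes have come, the transition state is central.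

Do the bonds change together or one after the other? I ask where each bond reaches the middle of its change. C4-C8 reaches half of its change at 44% of the stretch of the path in which the bonds change, and N1-H1 reaches half of its change at 64% of that stretch. C4-C3 reaches half of its change at 64% of that stretch, and H1-O5 reaches half of its change at 64% of that stretch. Along the path C4-C3 lags behind C4-C8, and along the path H1-O5 lags behind C4-C8. Now the sequence of the two breaking bonds: the blind forecast that N1-H1 would change before C4-C8 along the path does not hold: along the path C4-C8 changes before N1-H1. The forecast that the path would run in two stages does not hold: along the path the bonds change in one stage.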